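Question: for the step `O=[C:9]=[NH:4].C[C:1](OO)([OH:7])[CH3:3]>>O=[C:9]([NH2:4])[CH3:3].C[C:1](OO)=[O:7]`, which bonds change, what does the transition state look like, and how high is the barrier?

Two bonds form, C3-C9 and N4-H7, and two bonds break, C1-C3 and O7-H7. The reactants are `[NH:4]=[C:9]=O` and `C[C:1]([CH3:3])([OH:7])OO`. In the second reactant, C1 carries two methyl groups, one of them C3, a hydroperoxy group and the hydroxyl group made of O7 and H7. In the other reactant, C9 is doubly bonded both to an oxygen atom and to N4, which bears one hydrogen. The methyl carbon C3 is handed to C9 and the hydroxyl hydrogen H7 to N4. In the products, `[CH3:3][C:9]([NH2:4])=O` and `C[C:1](=[O:7])OO`, C1-O7 rises to a double bond and C9-N4 drops to a single bond. The reacting atoms C1, C3, C9, N4, H7 and O7 close a ring of six atoms at the transition state. What remains open is how long the four bonds are there, how far each has come, which side the saddle point looks like, and what the step costs.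

The RGD1 data set gives the saddle point and the energies: electronic energies at B3LYP-D3/TZVP in the gas phase, each side as the set optimised it, each molecule on its own. Ours, on the set's geometries, are the bond orders (Wiberg, IAO basis) and the IAO charges, at B3LYP-D3(BJ)/def2-SVP. The set assigned the saddle point to this reaction with a trained classifier, and it reports no path followed from it at a DFT level.

The optimised saddle point has lengths of 2.01 Å for C3-C9 and 1.53 Å for N4-H7 and 2.10 Å for C1-C3 and 1.06 Å for O7-H7 at the transition state. How much bonding stands behind these distances? For the two carbon-carbon contacts the analysis returns a C3-C9 bond order of 0.42 and a C1-C3 bond order of 0.44. For the hydrogen and its two neighbours it returns an O7-H7 bond order of 0.60 and an N4-H7 bond order of 0.26. How far has each bond come? On the methyl side, C1-C3 stands at 55% of its change in bond order, and C3-C9 stands at 43% of its change in bond order. On the hydrogen side, O7-H7 stands at 30% of its change in bond order, and N4-H7 stands at 28% of its change in bond order. Between the two breaking bonds, C1-C3 is further along than O7-H7 at the transition state. Which side does the structure look like? Here on average the four forming and breaking bonds stand at 39% of their change in bond order at the transition state, and the saddle point is early.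

Now the energies. The calculation finds a barrier above the separate reactants that comes to 62.8 kcal/mol. Comparing the two sides yields a reaction energy of -16.5 kcal/mol. The back reaction faces a reverse barrier above the separate products that comes to 79.3 kcal/mol.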